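Let us begin with what the forecaster could see, and what not. It had the two drawn structures, the list of bonds that change, the method and the medium. It had no geometry of the saddle point and no energy.

What do the drawings show you? The reactant is `CC1=NC(=O)OCC1`, a ring of six atoms, and with labels it reads `C[C:3]1=[N:4][C:5](=O)[O:9]C[CH2:1]1`. In it C3 carries a methyl group and a double bond to N4. N4 is bonded to the carbonyl carbon C5, C5 to the ring oxygen O9, and O9 to a methylene group that is bonded to C1. C1 carries H1 and is bonded to C3. The product is `C[CH:3]([N:4]=[C:5]=O)[CH:1]1C[O:9]1`, one molecule, with a ring of three atoms that holds C1, O9 and that same methylene carbon. Set the two drawings side by side. C3-H1 forms. C1-O9 forms. C1-H1 breaks. C5-O9 breaks. In the product N4 and C5 belong to an isocyanate group, and the reacting atoms of the transition state form a ring of six.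

How did the forecaster argue from that? The forecaster reasoned that all four changes would have to share one transition state, since no intermediate is drawn. It reasoned that H1 would have to move as a hydride from C1 to the neighbouring C3 while a small ring is built and a ring of six atoms is opened. Such a combination was expected to be costly, and the barrier was guessed accordingly. The forecaster thought that the product should lie above the reactant in energy. From this the forecaster inferred that the transition state should look like the product, and that it would be late. For the hydrogen it expected C1-H1 to be well stretched and C3-H1 to be already fairly short, with H1 between the two carbons but biased toward C3.

Now the calculation. Where does H1 sit at the saddle point? The geometry has C3-H1 at 1.14 Å at the transition state and C1-H1 at 1.86 Å. And the oxygen? There the geometry has C1-O9 at 2.11 Å and C5-O9 at 1.56 Å.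

Lengths alone do not tell you how far a bond has changed, and for that you need one definition: by bond order is meant the Wiberg bond order in the IAO basis, by charge the IAO charge, at B3LYP-D3(BJ)/def2-SVP on the data set's geometries. On the two bonds to hydrogen: C3-H1 stands at 82% of its change in bond order at the transition state, and C1-H1 stands at 87% of its change in bond order. On the two bonds to oxygen: C1-O9 stands at 27% of its change in bond order, and C5-O9 stands at 31% of its change in bond order. Comparing the two forming bonds, at the transition state, C3-H1 is further along than C1-O9. Comparing the two breaking bonds, C1-H1 is further along than C5-O9 at the transition state. Over all of them, on average the four forming and breaking bonds stand at 57% of their change in bond order at the transition state, and the calculation gives a synchronicity of 0.67 at the transition state.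

What about the energies? A word on convention is due here: the level is B3LYP-D3/TZVP in the gas phase and the energies are given in electronic energy, unless something else is named; a barrier is counted from the reactant as the data set optimised it on its own. The saddle point and the energies, at B3LYP-D3/TZVP, come from the RGD1 data set, which assigned the saddle point to this reaction with a trained classifier and reports no path followed from it at a DFT level; ours, on the data set's geometries, are the bond orders and charges, at B3LYP-D3(BJ)/def2-SVP. For the forward direction the calculation gives a barrier in electronic energy at B3LYP-D3/TZVP in the gas phase (above the reactant as the data set optimised it on its own) that comes to 78.7 kcal/mol. Between the two sides it gives a reaction energy of 22.2 kcal/mol in electronic energy at B3LYP-D3/TZVP in the gas phase (between the molecules of the two sides, each as the data set optimised it on its own). For the way back it gives a reverse barrier in electronic energy at B3LYP-D3/TZVP in the gas phase (above the product as the data set optimised it on its own) that comes to 56.5 kcal/mol.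

That leaves the verdicts, item by item. On the barrier: the blind forecast of 62.0 kcal/mol for the barrier in electronic energy at B3LYP-D3/TZVP in the gas phase (above the reactant as the data set optimised it on its own) was 16.7 kcal/mol too low. On the forming bond to hydrogen: the blind forecast of 1.30 Å for C3-H1 at the transition state was 0.16 Å too long. On the breaking bond to hydrogen: the forecast of 1.40 Å for C1-H1 was 0.46 Å too short. On the position of the saddle point: the blind forecast that the transition state would be late does not hold: the saddle point is central.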